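`[Pd+:3](<-[P:2](C(C)C)(C(C)C)C(C)C)([c:4]1cc(ccc1N(C)C)N1C(=S)N(Cc2ccc(F)cc2)CC1=O)<-[OH:1][B-:5](O)([c:6]1ccc(F)cc1)O`

Palladium Pd3 carries three groups in the drawing: a phosphine, an aryl ring attached through C4 with a dimethylamino group next to that carbon, and the hydroxy oxygen O1 of a boronate.

`[Pd+:3](<-[P:2](C(C)C)(C(C)C)C(C)C)([c:4]1cc(ccc1N(C)C)N1C(=S)N(Cc2ccc(F)cc2)CC1=O)<-[OH:1][B-:5](O)([c:6]1ccc(F)cc1)O>>[Pd:3]([c:6]1ccc(F)cc1)(<-[OH:1][B:5](O)O)(<-[P:2](C(C)C)(C(C)C)C(C)C)[c:4]1cc(ccc1N(C)C)N1C(CN(C1=S)Cc1ccc(F)cc1)=O`

The phosphine is triisopropylphosphine, bound through P2. Boron B5 holds three hydroxy groups, O1 among them, and a fluorophenyl ring through C6. C6 already touches Pd3 at the start, though the drawing shows no bond between the two. The step is a transmetalation from a bound boronate. C6 leaves B5 for Pd3. The neural network potential OrbMol v2 provided energies and structures.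

The forecaster saw a cationic, three-coordinate palladium with little to reorganise: no ligand had to leave, the four-membered ring through Pd3, O1, B5 and C6 already stood, and the main cost lay in stretching C6-B5 while that ring tilted from a loose contact towards a true sigma bond. The anionic boronate and a good migrating fluoroaryl argued for an easy transfer, though para fluorine was taken to remove a little of its nucleophilicity. The electron-rich amino aryl tempered the electrophilic metal and the phosphine weakened the site across from it, and together these pointed to a modest barrier. For the overall energy, the forecaster reasoned that charge separation collapsed in the gas phase as cation and anion became a neutral diaryl palladium holding neutral boric acid, and that a strong metal-carbon bond formed. Against this stood the lost boron-carbon bond, the weak hold of O1 across from the donating aryl, and the poor placing of C6 across from phosphine, which left a moderate exothermicity in the forecast. The saddle point was pictured as early to central, with the new bond to C6 only slightly longer than a finished one and C6-B5 clearly stretched.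

Only this step of the coupling was computed, starting from the bound boronate. Pd3-C6 is 2.44 Å at the outset, 2.15 Å at the top and 2.05 Å at the finish. C6-B5 passes from 1.64 Å at the outset to 2.01 Å at the top. Pd3-O1 is 2.13 Å at the outset and 2.17 Å at the top, and Pd3-P2 runs from 2.27 Å at the outset to 2.33 Å at the top and to 2.41 Å at the finish. At the top the four atoms on Pd3 pair off, C6 across from P2 and O1 across from C4. At the outset the angle C4-Pd3-O1 is 169°, at the top 166°, at the finish 173°. At the outset the total of the angles between the oxygens at B5 is 328°, at the top 343°, at the finish 360°. The potential mimics ωB97M-V with def2-TZVPD. The forecast of 2.17 Å for the forming bond at the transition state proved 0.02 Å too long, and for the breaking bond at the saddle point the forecast was 1.85 Å, 0.16 Å too short. The end form is a neutral diaryl palladium that holds boric acid through O1.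

Gas-phase electronic energy is meant, measured from the starting minimum. The step has a barrier of 12.7 kcal/mol. A single initial conformer underlies the barrier. The guess of 11.0 kcal/mol for the barrier ended up 1.7 kcal/mol too low. Counted from the start, the final form is 5.6 kcal/mol lower. The end form faces 18.3 kcal/mol for the reverse step. The guess for end minus start, -14.0 kcal/mol, ended up 8.4 kcal/mol too low.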